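`O=C[c:11]1[nH]cn[cH:10]1>>O=C[C@H:11]1NC=[N+]=[C-:10]1` is the first reaction. I go through its named atoms one by one. C11 is a ring carbon. It carries the formyl group, and its ring neighbours are C10 and the nitrogen that bears a hydrogen. C10 is the ring carbon beside it. It carries H10, and on its other side stands the ring nitrogen that has no hydrogen. H10 is a ring hydrogen, bonded to C10 and to nothing else.

`c1n[cH:5][c:4]([CH3:2])[o:3]1>>C1=N[C@@H:5]([CH3:2])[C-:4]=[O+:3]1` is the second reaction. Same routine. C4 is a ring carbon between O3 and C5. It carries the methyl group, whose carbon is C2. O3 is the ring oxygen, bonded to C4 and to the unlabelled carbon that lies between oxygen and nitrogen. C5 is a ring carbon with one hydrogen, bonded to C4 and to the ring nitrogen.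

Now the molecules. The first reaction starts from an imidazole with an aldehyde on it. The ring has five members: three carbons and two nitrogens. I write its double bonds out. One lies between C11 and C10. The other joins the bare nitrogen to the carbon that is bonded to both nitrogens.

H10 moves over to the neighbouring carbon. C10-H10 breaks. C11-H10 forms. C11-C10 drops to a single bond. I check the product. C11 now has four single bonds: to the formyl carbon, to the former H10, to the nitrogen with its hydrogen, and to C10. It is drawn as a stereocentre. C10 has given up its hydrogen and is drawn with a negative formal charge. Its nitrogen neighbour is drawn with a positive formal charge and two double bonds, one to C10 and one to the carbon on its other side. The formyl group and the nitrogen-hydrogen bond are untouched. The ring stays closed. At the saddle point the reacting atoms H10, C10 and C11 form a ring of three.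

The second reaction starts from an oxazole with a methyl group on the carbon beside the oxygen. Again a ring of five members: three carbons, one nitrogen, one oxygen. I write the double bonds out again. One lies between C4 and C5. The other joins the nitrogen to the carbon that is bonded to both nitrogen and oxygen.

Here the methyl group moves over. C2-C4 breaks. C2-C5 forms. C4-C5 drops to a single bond. C4-O3 rises to a double bond. I check the product. C5 has four single bonds: to C2, to its own hydrogen, to the nitrogen, and to C4. It too is drawn as a stereocentre. C4 has given up its methyl group and carries a negative formal charge. O3 carries a positive formal charge. The carbon-nitrogen double bond stays where it was. At the saddle point C2, C4 and C5 form a ring of three, and C4-O3 lies outside it.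

Where are they alike? Each ring has five members and two heteroatoms. In each, a group hops from one ring carbon to the adjacent ring carbon. The carbon left behind is drawn with a negative charge, its heteroatom neighbour with a positive one. The receiving carbon ends with four single bonds.

Where do they part? The travelling atom is a hydrogen in one drawing and a methyl carbon in the other. The positive charge is drawn on nitrogen in one product and on oxygen in the other. The imidazole has an aldehyde and a nitrogen-hydrogen bond, and the oxazole has neither. The receiving carbon already bears the formyl group in the hydrogen shift. It bears a hydrogen in the methyl shift.

Set against each other, one or more of the bonds that form or break in the first reaction end at a hydrogen atom, in the second reaction none does; both start from one molecule and end as one.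

The level is ωB97M-V/def2-TZVP on geometries from B3LYP-D3(BJ)/def2-SVP in the gas phase throughout; each barrier is counted from the minimum at the reactant end of the path. Temperature 298.15 K; zero-point and thermal terms from a frequency calculation at B3LYP-D3(BJ)/def2-SVP. For the first reaction, in kcal/mol: 82.9 in electronic energy, 78.9 with zero-point energy, 79.0 as an enthalpy, 78.9 as a free energy (harmonic, 1 atm), 78.9 as a free energy (low modes after Grimme, 1 M). The second reaction's barrier in kcal/mol: electronic energy 79.5; with zero-point energy 77.6; enthalpy 77.4; free energy (harmonic, 1 atm) 78.0; free energy (low modes after Grimme, 1 M) 77.9. A move of the standard state from 1 atm to 1 M changes neither free-energy barrier: one species goes in and one saddle point comes out in each reaction. The low modes' treatment after Grimme moves the first reaction's barrier by about 0.0 and the second's by about 0.0 kcal/mol in the last step, apart from the standard state.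

H10 goes from carbon C10 to carbon C11 inside one molecule, and among the 830 reactions from one molecule, where a hydrogen goes from carbon to carbon, the zero-point step has a median of -3.7 and its first and last tenth at -5.2 and -2.7 kcal/mol: the first reaction's, -4.0 kcal/mol, lies between these two tenths. The methyl shift closes its triangle from C2, C4 and C5: -1.9 kcal/mol is the second reaction's zero-point step; the 665 reactions from one molecule with no hydrogen among the atoms whose bonds form or break, whose changing bonds close a ring of three, have a median of -1.8, with the first tenth at -2.6 and the last at -1.0 kcal/mol: it lies between the two tenths. Now I put the hydrogen shift next to the methyl shift: adding zero-point energy moves the first reaction's barrier by -4.0 and the second reaction's by -1.9 kcal/mol: the first reaction's step is the lower by 2.1 kcal/mol. Counting bonds to hydrogen off the drawings, I get four in the imidazole aldehyde and five in the methyloxazole, and the first reaction has four modes above 2,500 cm-1 in the reactant and three at the saddle point; the second has five and five; in both the first count equals the number of bonds to hydrogen atoms. C10-H10 breaks and C11-H10 forms in the hydrogen shift, and the modes above 2,500 cm-1 move the first reaction's barrier by -4.6 and the second's by +0.2 kcal/mol: the first reaction's part is the lower by 4.8 kcal/mol; all other modes together move the first's by +0.6 and the second's by -2.1 kcal/mol. A hydrogen travels in one drawing and a methyl carbon in the other: the zero-point step is the lower where a hydrogen is among the atoms whose bonds form or break, as in 79 of 100 pairs of this kind. In the first reaction the bond to hydrogen that is being broken has lost its stiff stretch at the saddle point: that motion has become the way over the barrier; half a quantum of a stretch near 3,000 cm-1, some 4 kcal/mol, is no longer there to be paid. Back to the two shifts side by side: in electronic energy the first reaction's barrier is the higher by 3.4 kcal/mol; in free energy (low modes after Grimme, 1 M) the two lie within 1.0 kcal/mol of each other: the gap has closed to within that mark.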